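`C=[CH2:8].C[C:7](N)=[O:4]`

The ring of four reacting atoms at the saddle point of this step holds C7, C8, O4 and H8, and the reaction as drawn is `C=[CH2:8].C[C:7](N)=[O:4]>>C=[CH:8][C:7](C)(N)[OH:4]`. In this step a carbon-carbon bond forms, a hydrogen-oxygen bond forms, a carbon-hydrogen bond breaks and a carbon-oxygen double bond becomes a single bond; the steps of its class, steps that start from two molecules, taken from a public data set and computed anew, all share this pattern of bonds between the same elements. Membership goes by the changing bonds and by which of them share an atom, not by what else the molecules bear; the largest member has 10 non-hydrogen atoms.

One molecule is ethene: two carbon atoms joined by a double bond, each with two hydrogens. One of these carbons is C8, and one of its hydrogens is H8. The other molecule is acetamide, whose carbonyl carbon C7 has three neighbours: a methyl group, an amino group and O4, to which it is double-bonded. O4 has no other neighbour in the drawing. Both molecules are drawn neutral. The new C7-C8 bond forms, joining the two molecules through their carbon atoms. C7-O4 drops to a single bond. C8-H8 breaks, and the new O4-H8 bond forms, which puts H8 on oxygen. In the product, C7 bears four singly bonded neighbours: the methyl group, the amino group, a hydroxyl oxygen and a vinyl group attached through C8. C8 bears C7 where H8 stood, and O4 is now the oxygen of that hydroxyl group.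

B3LYP-D3(BJ)/def2-SVP for energies, geometries and harmonic frequencies alike, ideal gases at 298.15 K and 1 atm each; in this class two molecules meet at the saddle point, and barriers count from the separated molecules. Zero-point energy, thermal enthalpy and entropy all change on the way up; the first two changes, and minus the temperature times the third, make the electronic barrier a free energy of activation. For this step the calculation gives 70.1 kcal/mol in electronic energy and 79.4 kcal/mol in free energy: its correction is +9.3 kcal/mol. Taken alone the entropy term amounts to +11.6 kcal/mol; joining two freely moving molecules into one unit at the saddle point trades translation and rotation for vibration. 86 steps counted for the class: a median correction of +9.3 kcal/mol, four in five between +7.4 kcal/mol and +10.7 kcal/mol; this step's correction lies inside that range. With only the electronic barrier of a further step in hand: add 9.3 kcal/mol, keep 1.9 kcal/mol as margin; at least four of five counted steps lay inside. Checked on this step itself: 79.4 kcal/mol from the rule, 79.4 kcal/mol from the calculation, a distance of 0.0 kcal/mol, inside the margin.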